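At the reactant end of the path, before any bond has started to change, the two molecules are still unjoined, and the reaction as drawn is `COC(=O)[C:8](C#N)=[N+:5]=[N-:7].C/[N:3]=[CH:9]/CC(F)F>>COC(=O)[C@:8]1(C#N)[N:5]=[N:7][N:3](C)[C@@H:9]1CC(F)F`. The step drawn here, read from left to right, is a 1,3-dipolar cycloaddition of a diazo compound to an imine.

The diazo compound offers a chain of three atoms: C8, N5 and N7. As drawn, N5 stands in the middle with a double bond to each neighbour; it carries a formal positive charge, and the terminal atom N7 carries a formal negative charge. C8 has no hydrogen. It bears two groups, a methyl ester group attached through its carbonyl carbon and a cyano group attached through its carbon. N7 bears no group at all.

The imine offers a double bond between N3 and C9. N3 bears a methyl group. C9 bears one hydrogen and a methylene group, and that methylene group is joined in turn to a carbon with two fluorine atoms and one hydrogen. The fluorine atoms thus stand on the carbon next but one to C9, and none stands on a reacting atom.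

Which atoms take new partners? The two ends of the chain, C8 and N7, and the two ends of the imine double bond, C9 and N3. The product as drawn joins carbon to carbon and nitrogen to nitrogen. Two bonds form: C8-C9 is a new bond between the diazo carbon and the imine carbon, and N7-N3 is a new bond between the terminal nitrogen and the imine nitrogen. C8-N5 drops to a single bond. C9-N3 drops to a single bond. N5-N7 is drawn as a double bond on both sides of the arrow. No bond breaks, and neither formal charge remains in the product.

The product is a five-membered ring of three nitrogens in a row and two carbons. Every group stays on the atom that bore it in the reactants. C8 now has four different neighbours: the ester group, the cyano group, N5 and C9. C9 has hydrogen, the methylene group, N3 and C8. Both are drawn as stereocentres.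

In the calculation the reacting atoms form a ring of five atoms at the saddle point, and the ester carbonyl group there is s-cis to the reacting C8-N5 double bond.

A bond's progress is the share made of its change in Wiberg bond order from end to end of the path; the energies, electronic, in the gas phase, at B3LYP-D3(BJ)/def2-SVP, count from the complex of the two partners. 30.1 kcal/mol up to the saddle point, -3.9 kcal/mol from end to end of the path. At the saddle point C8-C9 measures 2.09 Å (bond order 0.44) and N7-N3 measures 1.95 Å (bond order 0.47). There the two forming bonds have come 42% of their way on the mean; in its class, 53 steps computed alike, the median is 37% and eight of ten lie between 33% and 41%: this step lies at the upper edge of that span, within a point of its end. These steps split at their median reaction energy, -14.6 kcal/mol: the more downhill half has its saddle points at a median of 34%, the other half at 40%: in this class the bonds have come less far at the saddle points of the more downhill steps; this step is of the less downhill half. Beside two other classes computed alike, from the most downhill on, each with its median reaction energy and the median of how far the bonds have come at its saddle points: 58 steps of the kind a 1,3-dipolar cycloaddition of an azomethine imine to an alkyne: -58.4 kcal/mol, 24%; this step's own class, 53 steps: -14.6 kcal/mol, 37%; 307 steps of the kind a loss of carbon monoxide from a furan-2,3-dione to an alpha-oxoketene: +19.0 kcal/mol, 68%. Of every 100 steps of this step's class 60 have the bond in C8-C9's place further along at the saddle point, 0 the one in N7-N3's place, and in 40 the two are level or no call can be made; for this step no call can be made. Eight of ten or more of the steps of this step's class keep within 4 points of its median; allow for as much on a next step of the class; less far the more downhill that next step is.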